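`C[C:5](=[C:4]=O)[C:9](=O)[CH2:8]C`

Two bonds have to be made here, C8-C5 and C9-C4, and one has to be given up, C8-C9. The starting material is `C[C:5](=[C:4]=O)[C:9](=O)[CH2:8]C`, an open chain. C5 carries a methyl group, is double-bonded to the ketene carbon C4, and is single-bonded to the ketone carbon C9. C9 in turn holds the ethyl group through its methylene carbon C8. The product is `C[C:5]1([CH2:8]C)[C:4](=O)[C:9]1=O`. In it C5, C4 and C9 make up a three-membered ring, both C4 and C9 keep their oxygen atoms, and C5 now bears the methyl and the ethyl group side by side. Written out, the step is `C[C:5](=[C:4]=O)[C:9](=O)[CH2:8]C>>C[C:5]1([CH2:8]C)[C:4](=O)[C:9]1=O`.

Read from the drawings, the ethyl group leaves C9 and lands on the neighbouring C5, while C9 reaches across to C4 and a ring closes. At the saddle point the reacting atoms C5, C4, C9 and C8 form a ring of four atoms. The saddle point and the minima on both sides of it were optimised at B3LYP-D3(BJ)/def2-SVP in the gas phase; every other level is a single point on those geometries.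

For somebody who wants to quote a barrier for this migration, the questions are practical ones. How high is the climb from the open chain? What number does each of the other levels give for it? What does the dispersion term contribute? How does the energy of the ring compound compare with that of the chain?

One convention before any energy: unless something else is named, an energy here is an electronic energy at B3LYP-D3(BJ)/def2-SVP in the gas phase, and a barrier is counted from the minimum at the reactant end of the path.

As for the height of the climb, the barrier in electronic energy above the minimum at the reactant end of the path in the gas phase, always with the saddle point and the minima on both sides as optimised at B3LYP-D3(BJ)/def2-SVP, comes to 95.9 kcal/mol at B3LYP-D3(BJ)/def2-SVP, 96.7 kcal/mol at B3LYP/def2-SVP, 97.1 kcal/mol at M06-2X/def2-TZVP and 98.0 kcal/mol at ωB97M-V/def2-TZVP.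

Next, the two ends of the path. For the conversion of chain into ring the geometry's own level yields a 47.7 kcal/mol reaction energy in electronic energy between the minima at the two ends of the path at B3LYP-D3(BJ)/def2-SVP in the gas phase. The second level in the row comes out with a 48.2 kcal/mol reaction energy in electronic energy between the minima at the two ends of the path at B3LYP/def2-SVP//B3LYP-D3(BJ)/def2-SVP in the gas phase. The next level delivers a 48.8 kcal/mol reaction energy in electronic energy between the minima at the two ends of the path at M06-2X/def2-TZVP//B3LYP-D3(BJ)/def2-SVP in the gas phase. The remaining level returns a 47.4 kcal/mol reaction energy in electronic energy between the minima at the two ends of the path at ωB97M-V/def2-TZVP//B3LYP-D3(BJ)/def2-SVP in the gas phase.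

Now the shifts in the barrier against the geometry's own level, in the same order. On the dispersion term, at B3LYP-D3(BJ)/def2-SVP, in electronic energy, the D3(BJ) dispersion term moves the barrier, counted from the minimum at the reactant end of the path, by 0.8 kcal/mol, which counts as about the same. In electronic energy in the gas phase, the change from B3LYP-D3(BJ)/def2-SVP to M06-2X/def2-TZVP//B3LYP-D3(BJ)/def2-SVP raises the barrier, counted from the minimum at the reactant end of the path, by 1.2 kcal/mol. In electronic energy in the gas phase, the change from B3LYP-D3(BJ)/def2-SVP to ωB97M-V/def2-TZVP//B3LYP-D3(BJ)/def2-SVP raises the barrier, counted from the minimum at the reactant end of the path, by 2.0 kcal/mol.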